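At the reactant end of the path stand two partners. One is `Fc1cccc([NH2+:8][BH3-:4])c1`: N8 carries H8 and a benzene ring with a fluorine substituent, B4 carries H4, and N8 and B4 are bonded to each other, with a formal positive charge on N8 and a formal negative charge on B4. B4 also carries two hydrogens without labels, and N8 one. The other is `C1C[C:6](=[O:1])C1`, a ketone whose ring holds four carbon atoms, with C6 doubly bonded to O1. The step as drawn is `Fc1cccc([NH2+:8][BH3-:4])c1.C1C[C:6](=[O:1])C1>>Fc1cccc([NH:8][BH2:4])c1.C1C[CH:6]([OH:1])C1`. As drawn, from left to right, this step is a transfer of two hydrogens from an amine borane to a carbonyl group.

On the product side, `[BH2:4][NH:8]c1cccc(F)c1` keeps N8 bonded to B4, and `[OH:1][CH:6]1CCC1` has the former H4 on C6 and the former H8 on O1. H8 passes from N8 to O1, and H4 passes from B4 to C6. H8-O1 and H4-C6 form; H8-N8 and B4-H4 break. C6-O1 drops to a single bond. The fluorine takes no part in the bonds that change as drawn. Left open by the drawing are the spacing of these changes along the path and the height of the climb.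

The setting, unless another is named: electronic energy, B3LYP-D3(BJ)/def2-SVP, the gas phase, with a barrier measured from the complex of the two partners. Throughout, by bond order is meant the Wiberg bond order in the IAO basis. The atoms to look at along the path are H8 and H4. The point at 3% of the stretch of the path in which the bonds change has an electronic energy at B3LYP-D3(BJ)/def2-SVP in the gas phase of 6.7 kcal/mol above the complex of the two partners, with 1.67 Å for H8-O1 (bond order 0.10), 2.03 Å for H4-C6 (0.05), 1.04 Å for H8-N8 (0.79), 1.22 Å for B4-H4 (0.91).

Where on the stretch does the transition state lie? The transition state lies at 33% of the stretch of the path in which the bonds change. That saddle point carries a barrier that comes to 14.2 kcal/mol above the complex of the two partners, in electronic energy at B3LYP-D3(BJ)/def2-SVP in the gas phase. Beside it stands a barrier that comes to 18.2 kcal/mol above the complex of the two partners, in electronic energy at ωB97M-V/def2-TZVP//B3LYP-D3(BJ)/def2-SVP in the gas phase. How far have the four bonds come at that point? The four forming and breaking bonds have made 37% of their change in bond order at the transition state, on average: by that measure (under 40% early, over 60% late) it is early; where it lies on the way, in per cent of the stretch, is another measure. Which of the two breaking bonds has come further there? At the transition state, B4-H4 is further along than H8-N8. Of the bonds at H4, B4-H4 breaks and H4-C6 forms. B4-H4 and H4-C6 are about equally far along at the transition state.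

And do H8-O1 and H8-N8 change in concert, or one after the other? Along the path H8-O1 and H8-N8 change together. How soon does H8-O1 reach the midpoint of its change? H8-O1 has made half of its change by 37% of the stretch of the path in which the bonds change. And the bonds at H4? B4-H4 has made half of its change by 34% of that stretch, and H4-C6 has made half of its change by 35% of that stretch.

The bonds to look at next are H8-N8 and B4-H4. The point at 51% of the stretch of the path in which the bonds change has an electronic energy at B3LYP-D3(BJ)/def2-SVP in the gas phase of 2.1 kcal/mol above the complex of the two partners, with 0.99 Å for H8-O1 (bond order 0.72), 1.13 Å for H4-C6 (0.75), 1.63 Å for H8-N8 (0.15), 1.57 Å for B4-H4 (0.19). The point at 51% of that stretch is not the path's end: its energy stands 15.4 kcal/mol above the minimum at the product end of the path. The calculation gives a reaction energy that comes to -13.3 kcal/mol between the minima at the two ends of the path, in electronic energy at B3LYP-D3(BJ)/def2-SVP in the gas phase.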